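Which bonds change between the two sides of this step?

Start with the groups at the reacting atoms in `CC(C)(C)C[S:9][O:6][CH2:4][C:3]#[C:8]C(F)(F)F>>CC(C)(C)C[S@@:9](=[O:6])[C:8](C(F)(F)F)=[C:3]=[CH2:4]`: a trifluoromethyl group sits on C8, at one end of the alkyne, and a neopentyl group sits on S9. As drawn, from left to right, this step is a [2,3]-sigmatropic rearrangement of a propargylic sulfenate to an allenyl sulfoxide. On the left stands the sulfenate, an open chain: S9 is singly bonded to O6, O6 to the methylene carbon C4, and C4 to C3, which is joined to C8 by a triple bond. On the right stands the sulfoxide, in which S9 carries O6 as a double bond and is bonded to C8 as well. C8-S9 is the new bond. C4-O6 breaks, and O6 remains bonded to S9 alone. O6-S9 rises to a double bond. C3-C4 rises to a double bond, and C8-C3, triple on the left, is a double bond on the right. C3 stands between two double bonds in the allene, with C4 as its methylene end. The product is drawn with one configuration at S9.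

By reaction energy is meant the difference between the reactant and the product, each at its lowest located minimum; the comparison is of electronic energies in the gas phase; one set of geometries, optimised at B3LYP-D3(BJ)/def2-SVP, serves both levels. For this step the calculation gives a reaction energy of 4.3 kcal/mol at B3LYP-D3(BJ)/def2-SVP and of -5.1 kcal/mol at ωB97M-V/def2-TZVP: a shift of -9.4 kcal/mol; the reaction energy's sign turns between the two levels. Over 89 counted steps of this class, the shift has a median of -7.8 kcal/mol, eight of ten from -9.2 kcal/mol to -6.7 kcal/mol; this step, one of those counted, lies under that span. For a further step of this class, the class's rule gives its reaction energy at ωB97M-V/def2-TZVP as the one at B3LYP-D3(BJ)/def2-SVP less 7.8 kcal/mol, with a margin of 1.4 kcal/mol (how far the span above reaches from its median); what the margin covers is the shift's spread among the counted steps, not the error of either level. On this step: 4.3 kcal/mol less 7.8 kcal/mol gives -3.5 kcal/mol; the value computed at ωB97M-V/def2-TZVP is -5.1 kcal/mol, 1.6 kcal/mol away, outside the margin.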